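Question: how high is the barrier of this step, and which numbers can that word stand for?

On the reacting atoms of `CCC[N-:6]/[N+:9](C)=[N:8]/C.Cl[C:2]#[CH:5]>>CCC[N:6]1[N:9](C)[N:8](C)[C:2](Cl)=[CH:5]1`, a propyl group sits on N6, which also bears the formal negative charge, a methyl group sits on N9, which bears the formal positive charge, and a second methyl group sits on N8. On the alkyne, C2 carries the chlorine and C5 carries a hydrogen. N8-C2 and N6-C5 are the new bonds, and they close a five-membered ring of N6, N9, N8, C2 and C5. N8-N9 drops to a single bond, and C2-C5 drops from a triple to a double bond. The step drawn here, read from left to right, is a 1,3-dipolar cycloaddition of an azimine to an alkyne.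

The forecaster mistook the azimine, which is neutral overall, for an anionic dipole, and reasoned that a nitrogen dipole of that kind would have high-lying filled orbitals. It reasoned that the chlorine would lower the empty pi orbital of the alkyne. The orbital gap should then be small. The barrier should then lie under that of neutral azide-type dipoles. The methyl and propyl groups were expected to resist a transition state where two bonds would form at once. For the energy of the whole step, the forecaster argued that two new sigma bonds would be paid for with one alkyne pi bond and the pi system of the dipole. That exchange should be strongly downhill. The forecaster thought that lone pairs on adjacent nitrogens would repel each other in the ring and hold the gain back.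

A number for the barrier needs a convention. What follows is electronic energy at ωB97M-V/def2-TZVP on geometries from B3LYP-D3(BJ)/def2-SVP in the gas phase wherever nothing else is named, with each barrier counted from the separated molecules. For this saddle point the calculation finds a 16.7 kcal/mol barrier in electronic energy above the separated molecules at ωB97M-V/def2-TZVP//B3LYP-D3(BJ)/def2-SVP in the gas phase. On that height, the blind forecast of 14.0 kcal/mol for the barrier in electronic energy above the separated molecules at ωB97M-V/def2-TZVP//B3LYP-D3(BJ)/def2-SVP in the gas phase lies 2.7 kcal/mol under the calculated value.

The same structures can be carried to other methods. Keeping the structures of the saddle point and of the minima on both sides as B3LYP-D3(BJ)/def2-SVP gave them, the barrier in electronic energy above the separated molecules in the gas phase is 12.4 kcal/mol at B3LYP-D3(BJ)/def2-SVP, 10.9 kcal/mol at B3LYP-D3(BJ)/6-31G(d), 15.7 kcal/mol at ωB97X-D/def2-SVP and 16.7 kcal/mol at ωB97M-V/def2-TZVP. Two shifts belong to that comparison. Set against B3LYP-D3(BJ)/def2-SVP, B3LYP-D3(BJ)/6-31G(d)//B3LYP-D3(BJ)/def2-SVP lowers the barrier, counted from the separated molecules, by 1.4 kcal/mol, both in electronic energy in the gas phase. Set against B3LYP-D3(BJ)/def2-SVP, ωB97X-D/def2-SVP//B3LYP-D3(BJ)/def2-SVP raises the barrier, counted from the separated molecules, by 3.3 kcal/mol, both in electronic energy in the gas phase.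

Solvent is varied last. For acetonitrile, going from the gas phase to a conductor-like polarizable continuum model of acetonitrile at B3LYP-D3(BJ)/def2-SVP, in electronic energy, raises the barrier, counted from the separated molecules, by 2.6 kcal/mol, and going from the gas phase to the SMD (solvation model based on density) continuum model of acetonitrile at B3LYP-D3(BJ)/def2-SVP, in electronic energy, raises the barrier, counted from the separated molecules, by 1.2 kcal/mol. For toluene, going from the gas phase to a conductor-like polarizable continuum model of toluene at B3LYP-D3(BJ)/def2-SVP, in electronic energy, raises the barrier, counted from the separated molecules, by 1.4 kcal/mol, and going from the gas phase to the SMD (solvation model based on density) continuum model of toluene at B3LYP-D3(BJ)/def2-SVP, in electronic energy, moves the barrier, counted from the separated molecules, by 0.0 kcal/mol, which counts as about the same.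

The step leads to the ring `CCCN1C=C(Cl)N(C)N1C`. The path ends with a reaction energy of -50.5 kcal/mol in electronic energy between the minima at the two ends of the path at ωB97M-V/def2-TZVP//B3LYP-D3(BJ)/def2-SVP in the gas phase. It also has a reaction energy of -48.9 kcal/mol in electronic energy between the minima at the two ends of the path at B3LYP-D3(BJ)/def2-SVP in the gas phase. The balance comes to a reaction energy of -58.7 kcal/mol in electronic energy between the separate, relaxed molecules of the two sides at ωB97M-V/def2-TZVP//B3LYP-D3(BJ)/def2-SVP in the gas phase. The blind forecast of -50.0 kcal/mol for the reaction energy in electronic energy between the separate, relaxed molecules of the two sides at ωB97M-V/def2-TZVP//B3LYP-D3(BJ)/def2-SVP in the gas phase lies 8.7 kcal/mol over the calculated value.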